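Question: for the addition of `[CH:9]#[CH:7]` to `COC(=O)[C:5](C)=[N+:6]=[N-:8]`, say which bonds change and how the computed barrier depends on the level chosen.

The bonds change within a ring of five reacting atoms at the saddle point: C5, N6, N8, C7 and C9. The labelled reaction is `COC(=O)[C:5](C)=[N+:6]=[N-:8].[CH:9]#[CH:7]>>COC(=O)[C@:5]1(C)[N:6]=[N:8][CH:7]=[CH:9]1`. In the diazo compound, C5 carries the methyl group and the ester group and is doubly bonded to N6, which bears the formal positive charge; the terminal N8 bears the negative one. The alkyne offers C9 and C7, joined by a triple bond. Two bonds form: C5-C9 is a new bond from the diazo carbon, and N8-C7 is a new bond from the terminal nitrogen. C5-N6 drops to a single bond, and C9-C7 drops to a double bond. The product `COC(=O)[C@@:5]1(C)[CH:9]=[CH:7][N:8]=[N:6]1` is a neutral heterocycle in which C5 has become a stereocentre. In the transition state, the ester carbonyl group is s-trans to the reacting C5-N6 double bond.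

How high is the barrier, and how does its value depend on the level at which the energy is evaluated? A convention comes before any energy: the level is B3LYP-D3(BJ)/def2-SVP in the gas phase and the energies are given in electronic energy, unless something else is named; a barrier is counted from the separated molecules. The saddle point and the minima on both sides were optimised at that level, and every other level is a single point on those structures.

What does the dispersion term contribute? In the calculation, at B3LYP-D3(BJ)/def2-SVP, in electronic energy, the D3(BJ) dispersion term lowers the barrier, counted from the separated molecules, by 5.8 kcal/mol.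

What does a change of basis set do with the dispersion term kept? Here going from B3LYP-D3(BJ)/def2-SVP to B3LYP-D3(BJ)/6-31G(d)//B3LYP-D3(BJ)/def2-SVP, in electronic energy in the gas phase, lowers the barrier, counted from the separated molecules, by 1.4 kcal/mol.

Two further levels remain to be asked about. For one of them, going from B3LYP-D3(BJ)/def2-SVP to M06-2X/def2-TZVP//B3LYP-D3(BJ)/def2-SVP, in electronic energy in the gas phase, raises the barrier, counted from the separated molecules, by 5.2 kcal/mol. For the other, going from B3LYP-D3(BJ)/def2-SVP to ωB97M-V/def2-TZVP//B3LYP-D3(BJ)/def2-SVP, in electronic energy in the gas phase, raises the barrier, counted from the separated molecules, by 3.4 kcal/mol.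

Now the barriers themselves, in the same order of levels. As computed, the barrier in electronic energy above the separated molecules in the gas phase, always with the saddle point and the minima on both sides as optimised at B3LYP-D3(BJ)/def2-SVP, comes to 13.3 kcal/mol at B3LYP-D3(BJ)/def2-SVP, 19.2 kcal/mol at B3LYP/def2-SVP, 11.9 kcal/mol at B3LYP-D3(BJ)/6-31G(d), 18.5 kcal/mol at M06-2X/def2-TZVP and 16.8 kcal/mol at ωB97M-V/def2-TZVP.

What does the addition release? At the geometry's own level the calculation finds a reaction energy in electronic energy between the separate, relaxed molecules of the two sides at B3LYP-D3(BJ)/def2-SVP in the gas phase that comes to -46.6 kcal/mol. With the dispersion term left out there is a reaction energy in electronic energy between the separate, relaxed molecules of the two sides at B3LYP/def2-SVP//B3LYP-D3(BJ)/def2-SVP in the gas phase that comes to -41.0 kcal/mol. The other basis set yields a reaction energy in electronic energy between the separate, relaxed molecules of the two sides at B3LYP-D3(BJ)/6-31G(d)//B3LYP-D3(BJ)/def2-SVP in the gas phase that comes to -50.8 kcal/mol. Next stands a reaction energy in electronic energy between the separate, relaxed molecules of the two sides at M06-2X/def2-TZVP//B3LYP-D3(BJ)/def2-SVP in the gas phase that comes to -44.4 kcal/mol. The series closes with a reaction energy in electronic energy between the separate, relaxed molecules of the two sides at ωB97M-V/def2-TZVP//B3LYP-D3(BJ)/def2-SVP in the gas phase that comes to -49.3 kcal/mol.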